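In `[CH:8]#[N+:6][S-:4].CN(C)C(=O)[C:1]#[N:7]>>CN(C)C(=O)[c:1]1[s:4][n:6][cH:8][n:7]1`, C8 of the left-hand molecule bears one hydrogen and S4 stands at the far end of that chain, joined to N6 alone, while C1 of the right-hand molecule bears the carbonyl carbon of a dimethylamide group and N7 is the nitrogen of the cyano group.

The step drawn here, read from left to right, is a 1,3-dipolar cycloaddition of a nitrile sulfide to a nitrile.

The nitrile sulfide is a chain of three atoms, drawn with a triple bond C8-N6, a positive formal charge on N6 and a negative formal charge on S4. The other reactant is an amide with two methyl groups on its nitrogen, and its cyano group is attached directly at the carbonyl carbon. The right-hand side holds one molecule, a five-membered ring of one sulfur, two nitrogens and two carbons, drawn without formal charges. Two bonds are new: C8-N7 joins the carbon of the nitrile sulfide to the cyano nitrogen, and S4-C1 joins the sulfur to the cyano carbon. C8-N6 and N7-C1, triple bonds on the left-hand side, drop to double bonds in the ring. In the ring, C1 lies between S4 and N7, and C8 lies between N6 and N7.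

By reaction energy is meant the difference between the separate, relaxed molecules of the two sides; both levels are run on one set of geometries, from B3LYP-D3(BJ)/def2-SVP; the energies are electronic, in the gas phase. For this step the calculation gives a reaction energy of -53.1 kcal/mol at B3LYP/def2-SVP and of -58.7 kcal/mol at B3LYP-D3(BJ)/def2-SVP, a shift of -5.6 kcal/mol. In this class, with 61 steps counted, shifts run from -7.8 kcal/mol to -5.9 kcal/mol in eight cases of ten, with a median of -7.0 kcal/mol; this step, one of those counted, lies over that span. On a further step of the class, the class's rule gives its reaction energy at B3LYP-D3(BJ)/def2-SVP as the one at B3LYP/def2-SVP less 7.0 kcal/mol; the margin is 1.1 kcal/mol (how far the span above reaches from its median); the margin is on the shift between the two levels alone, not on how accurate either level is. On this step: -53.1 kcal/mol less 7.0 kcal/mol gives -60.1 kcal/mol; at B3LYP-D3(BJ)/def2-SVP the calculation gives -58.7 kcal/mol, 1.4 kcal/mol away, outside the margin.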